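How high is the barrier when one ring swings past its neighbour, and does the answer hold from one scaffold to another? A neural network potential named OrbMol v2 provided geometries and energies. I took two molecules and began with the drawings.

The first is compound P, `O(c1c(cc2[c:9]([cH:7]1)[n:5]([cH:2]n2)-[c:6]1[s:3]c(C(=O)N)c[c:4]1[O:1]Cc1ccccc1C(F)(F)F)OC)C`, a benzimidazole whose ring nitrogen N5 is bonded to C6 of a thiophene. Two methoxy groups sit on its benzene ring, and the thiophene also carries a primary amide and a benzyl ether whose phenyl ring holds a trifluoromethyl group. The second is compound Q, `c12c(cccc2)c([c:12]([c:13]([o:14]1)-[c:15]1[cH:17]ccc2[c:16]1cccc2)[O:10][C@H]1[C@H](OC(C)=O)[C@H]([C@H](OC(=O)C)[C@H](O1)COC(=O)C)OC(=O)C)=O`, a chromone whose C13 is bonded to C15 of a naphthalene. Its ketone sits on the carbon beside C12, and O10 links C12 to a sugar ring dressed with acetate esters.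

The step, each time, is a biaryl-type turn through the plane. What is alike is the pattern of neighbours around each axis. What differs is the atoms that make that pattern: compound P joins a nitrogen to a thiophene carbon and has sulfur as one neighbour, whereas compound Q joins two ring carbons and has a ring oxygen in that place.

Around N5-C6 of compound P, C4 bears an ether oxygen, S3 is bare, C9 belongs to a fused ring and C2 bears a hydrogen. In the flat form of compound P C9 lines up with S3, and C2 with C4. On the drawing, H7 sits on the benzene ring beside C9, and H2 sits on C2 between the two nitrogens. The twist about N5-C6 of compound P goes from about 75° at the start to 1° at the transition state and to about 55° at the end. At the transition state the torsion angle C9-N5-C6-C4 of compound P comes to 180°. Where C9 of compound P passes S3, the nearest approach is H7···S3 at 2.50 Å. Where C2 of compound P passes C4, the nearest approach is H2···O1 at 2.17 Å. N5-C6 of compound P keeps the value 1.40 Å from start to end. At the start the angle N5-C6-C4 of compound P is 126°, at the transition state 128°, at the end 126°.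

Now turn to the chromone, where the naphthalene is attached through C15 and H17 sits on C17. Next to the axis of compound Q, C12 bears an ether oxygen, O14 is bare, C16 belongs to a fused ring and C17 bears a hydrogen. Going through the plane brings C12 of compound Q past C17 and O14 past C16. The angle between the two ring planes of compound Q is about 55° at the start, 5° in the transition state and about 55° at the end. On the edge where C12 of compound Q faces C17, the closest contact at the transition state is O10···H17 at 2.01 Å.

Now for the energies. Counting starts at the first minimum, with gas-phase electronic energy. The computation finds a saddle point 3.8 kcal/mol above the start for compound P and a climb of 14.2 kcal/mol to the saddle point for compound Q. A single starting conformer stands behind each barrier. End minus start of compound P comes to 0.8 kcal/mol, and the two count as level. End minus start of compound Q comes to 0.3 kcal/mol, and the two count as level. The potential stands in for ωB97M-V with def2-TZVPD. Set the two climbs side by side.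

Compound Q has the higher barrier, 10.4 kcal/mol above that of compound P. Look again at the drawings: the sugar's acetates, the amide and the trifluoromethyl group all sit away from the axis, yet each belongs to the molecule being compared. These are different molecules, so a gap in barrier need not come from the axis alone. All of this rests on the two paths described here, one for each drawing. A single transition state was found in each molecule, and more may exist.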